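Which bonds have to be made and broken, named by their atom labels, in `C[C:3]#[N+:4][N-:8]/[CH:5]=[N:6]/c1ccc(Cl)cc1>>C[c:3]1[n:4][n:8][cH:5][n:6]1-c1ccc(Cl)cc1`?

As drawn, from left to right, this step is a ring closure of an N-imidoyl nitrile imine to a 4H-1,2,4-triazole.

C3-N6 is the bond to be made. C3 and N6 are unbonded ends of an open chain on the left, and they are joined on the right. No bond has to be broken outright.

What stands on the reactant side? C3 carries a methyl group and is triply bonded to N4, which bears a formal positive charge. N4 is joined to N8, which bears a formal negative charge. N8 is joined to C5, which carries one hydrogen and is doubly bonded to N6. N6 carries a para-chlorophenyl group.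

What stands on the product side? A five-membered ring of two carbons and three nitrogens, C3, N4, N8, C5 and N6, with no formal charge on any atom. N6 has three carbon neighbours: C3, C5 and the ring carbon of the chlorophenyl group.

What happens to the drawn bonds in the chain? C3-N4 is a triple bond in the reactant and a double bond in the product. N8-C5 rises to a double bond. C5-N6 drops to a single bond.

Both levels are run on one set of geometries, from B3LYP-D3(BJ)/def2-SVP; electronic energies in the gas phase are used throughout; reaction energies are differences between the reactant and the product, each at its lowest located minimum. For this step the calculation gives a reaction energy of -48.2 kcal/mol at B3LYP-D3(BJ)/def2-SVP and of -56.0 kcal/mol at ωB97M-V/def2-TZVP: the reaction energy shifts by -7.8 kcal/mol. Over 65 counted steps of this class, the shift has its median at -7.5 kcal/mol; -8.4 kcal/mol to -6.3 kcal/mol holds eight of ten; this step, one of those counted, lies inside that span. As to a further step of the class, take 7.5 kcal/mol off the value at B3LYP-D3(BJ)/def2-SVP, and the result estimates that step's reaction energy at ωB97M-V/def2-TZVP; 1.2 kcal/mol is the margin, that span's farthest reach from its median; such a margin covers the move from one level to the other and says nothing of the error left at the second. This step by the rule: -48.2 kcal/mol less 7.5 kcal/mol comes to -55.7 kcal/mol; at ωB97M-V/def2-TZVP the calculation gives -56.0 kcal/mol; the two values lie 0.3 kcal/mol apart, inside the margin; without the median shift the two values lie 7.8 kcal/mol apart.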